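How much does the single step below demand of an acetate group and of the ring carbon beside it, in stretched bonds and in energy? The step is drawn as `O([C@H]1[C@H]([C@H](CO)O[C@H:5](Oc2ccccc2O[C@@H]2O[C@H]([C@@H](O)[C@@H]([C@@H]2O)O)O)[C@H:1]1[O:3][C:8](C)=[O:4])O)CC(O)=O>>[OH:4][C:8](C)=[O:3].[C@@H]1([C@H]([C@H](O)[C@H](O)O[C@H]1Oc1c(O[C:5]2O[C@@H](CO)[C@H](O)[C@@H]([CH:1]=2)OCC(=O)O)cccc1)O)O`. The drawing shows a loss of acetic acid from an acetate.

The acetate sits on a six-membered ring that holds one oxygen among its members. In the labels of the drawing, C8 is the acetyl carbon, O4 its carbonyl oxygen, and O3 the oxygen that joins C8 to ring carbon C1. C5, the ring neighbour of C1 that carries H5, also bears the ring oxygen and an oxygen that links it to a benzene ring. The other ring neighbour of C1 bears a carboxymethyl ether.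

Reading across the arrow, one bond forms, O4-H5, and two break, O3-C1 and C5-H5. C8-O4 turns into a single bond, C8-O3 rises to a double bond, and C1-C5 rises to a double bond. The one acetate group thus supplies both oxygen atoms: O3 parts from C1, and O4 receives H5 from the adjacent ring carbon.

Three questions stand open. How long are O4-H5, O3-C1 and C5-H5 in the transition state? What are their bond orders there, and those of the three bonds whose drawn order differs between the two sides? And how large is the barrier?

For the two bonds that break, the computed geometry has O3-C1 at 1.44 Å in the path's first minimum and a C5-H5 distance of 1.09 Å at the reactant end of the path. The bond that forms appears in acetic acid with an O4-H5 separation of 0.98 Å at the product end. The saddle point shows O4-H5 of length 1.39 Å and O3-C1 at 2.00 Å and C5-H5 at 1.27 Å at the saddle.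

GFN2-xTB yielded the bond orders, of Wiberg's kind. For the three bonds drawn as forming or breaking, the calculation yields an O4-H5 bond order of 0.31 at the transition state, an O3-C1 bond order of 0.31 and a C5-H5 bond order of 0.47. Within the acetate, the two carbon-oxygen bonds stand at a C8-O4 bond order of 1.45 and a C8-O3 bond order of 1.45. The ring bond between the two reacting carbons carries a C1-C5 bond order of 1.29.

What remains is the energy. OrbMol v2 (a neural network potential) produced the geometries and energies. The potential was trained to match ωB97M-V/def2-TZVPD. The electronic energies were corrected by a small network trained on related steps at the potential's target DFT level. Values are gas-phase electronic energy, measured from the path's first minimum. This step carries a barrier of 62.1 kcal/mol. As a whole it comes to a -4.0 kcal/mol reaction energy, between the path's two minima, the products lying together as one complex. The path started from one initial conformer. Electronic energies include no zero-point energy, while a hydrogen moves in this step.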